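I start with the drawn structures. The diene is `[CH2:3]=[CH:8][C:6](=[CH2:2])C`, with a methyl group on C6 and its two ends at C2 and C3. The partner is `C/[CH:1]=[CH:5]/[N+](=O)[O-]` in one member and `C/[CH:1]=[CH:5]/C=O` in the other. Each partner has the double bond C1-C5, with a methyl group on C1. The varied group stands on C5: nitro in one member, formyl in the other. I commit to the bonds. C3-C5 forms and C2-C1 forms, and a ring of six atoms closes. C8-C6 rises to a double bond. C3-C8, C6-C2 and C5-C1 each drop to a single bond. The varied group therefore sits directly on an atom that takes up a new bond.

What would that change do? The forecaster judged that the methyl group on C1 would slow both reactions equally. It reasoned that the nitro group would withdraw electrons more strongly than the formyl group. It reasoned that the nitro group would pull the alkene orbital energies down further and polarize the double bond toward C5. The forecaster expected a narrower gap between the filled orbital of the diene and the empty orbital of the nitro partner. The forecaster concluded that the nitro member would have the lower barrier.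

The level is ωB97M-V/def2-TZVP//B3LYP-D3(BJ)/def2-SVP in the gas phase and the energies are given in electronic energy, unless something else is named; a barrier is counted from the separated molecules. The blind forecast that the nitro member would have the lower barrier holds: the barrier in electronic energy above the separated molecules at ωB97M-V/def2-TZVP//B3LYP-D3(BJ)/def2-SVP in the gas phase for the nitro member, 17.2 kcal/mol, is lower than that for the formyl member, 18.7 kcal/mol. On the size of the gap, the blind forecast of 2.5 kcal/mol for the gap by which the nitro member would lie below the other, both barriers taken in electronic energy above the separated molecules at ωB97M-V/def2-TZVP//B3LYP-D3(BJ)/def2-SVP in the gas phase, came out 1.0 kcal/mol too large, which counts as a hit. I fix the effect of the change now: the barrier in electronic energy above the separated molecules at ωB97M-V/def2-TZVP//B3LYP-D3(BJ)/def2-SVP in the gas phase of the formyl member lies 1.5 kcal/mol above that of the nitro member.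

Now I go to the two transition states. By bond order is meant the Wiberg bond order in the IAO basis, at B3LYP-D3(BJ)/def2-SVP. The bond to ask about is C3-C5, the one that ends on the atom with the varied group. I take it together with the mean of both forming bonds: the two members are about the same in the mean share of their change in bond order that the two forming bonds have made and the share of its change in bond order that C3-C5 has made, all at the transition state. The other forming bond is C2-C1, which ends on the carbon with the methyl group. For that bond, the share of its change in bond order that C2-C1 has made at the transition state of the formyl member, 48%, is larger than that at the transition state of the nitro member, 42%. I compare the two forming bonds inside each member. At the transition state of the nitro member, C3-C5 is less advanced than C2-C1. C2-C1 is further along than C3-C5 at the transition state of the formyl member. How evenly do the two bonds move? The synchronicity at the transition state of the formyl member, 0.63, is smaller than that at the transition state of the nitro member, 0.75. Where does each saddle point stand on the path? The transition state is early in both members. Where does the step end? The reaction energy in electronic energy between the separate, relaxed molecules of the two sides at ωB97M-V/def2-TZVP//B3LYP-D3(BJ)/def2-SVP in the gas phase for the formyl member, -42.6 kcal/mol, is higher than that for the nitro member, -49.7 kcal/mol. One check remains, the same pair of barriers once more. The barrier in electronic energy above the separated molecules at B3LYP-D3(BJ)/def2-SVP in the gas phase for the formyl member, 11.4 kcal/mol, is higher than that for the nitro member, 10.1 kcal/mol.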